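On the board we have a five-membered furan ring that carries an aldehyde group, and beside it a nitroso compound with a methyl group on nitrogen: `O=C[c:8]1[cH:5][cH:7]o[cH:3]1.C[N:2]=[O:1]>>C[N:2]1[C@@H:7]2O[C@@H:3]([C:8](C=O)=[CH:5]2)[O:1]1`. Two bonds form, C7-N2 and C3-O1, and the product is a bicycle with an oxygen bridge. In the calculation where the path begins, the two partners lie side by side in one complex.

The IAO charges on the labelled atoms, at B3LYP-D3(BJ)/def2-SVP, in e, each at the reactant end of the path, at the transition state and at the product end: C7 0.02, 0.14, 0.16; C5 -0.19, -0.16, -0.13; C8 -0.11, -0.10, -0.08; C3 0.07, 0.16, 0.25; N2 0.08, 0.01, -0.08; O1 -0.25, -0.37, -0.33.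

O1 is the terminal oxygen of the nitroso group, bonded in the drawing to nitrogen alone, and the largest shift toward negative charge among the labelled atoms on the way to the transition state is O1's: 0.12 e. C7 is a ring carbon next to the furan oxygen, on the side of the ring away from the aldehyde-bearing carbon, and on the way to the transition state C7 has become more positive by 0.12 e: the largest such shift among the labelled atoms.

Again reactant end, transition state, product end of the path: the Wiberg orders (IAO basis, at B3LYP-D3(BJ)/def2-SVP) of the bonds that change: C7-N2 0.02, 0.69, 0.93; C3-O1 0.01, 0.37, 0.91; C5-C8 1.21, 1.44, 1.74; C7-C5 1.66, 1.12, 1.00; C8-C3 1.52, 1.26, 0.97; N2-O1 1.91, 1.30, 0.96.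

The reacting atoms close a ring of six at the endo transition state, with the nitroso nitrogen at one furan carbon next to the ring oxygen and the nitroso oxygen at the other. C3, the partner of O1, is the ring carbon that sits between the furan oxygen and the carbon with the aldehyde group. We read from the computed orders that among the bonds that form or break the one furthest along at the transition state is C7-N2, which forms, at 74% of its change in bond order; the one least far along is C3-O1, which forms, at 40%.

The transition state has a single imaginary frequency of 371i cm-1; of the stretching of the two forming bonds in that mode C3-O1 makes up the largest share, 71%.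

The Wiberg orders of an atom's own changing bonds, summed at the reactant end of the path, then at the transition state, then at the product end: O1 (C3-O1 and N2-O1): 1.92, 1.67, 1.87, with its lowest value at the transition state; C7 (C7-N2 and C7-C5): 1.68, 1.81, 1.93, with a value at the transition state that is neither its lowest nor its highest by as much as 0.10.

For the climb from the furan aldehyde and the nitroso compound to this transition state we get a barrier of 20.5 kcal/mol in electronic energy above the separated molecules at ωB97M-V/def2-TZVP//B3LYP-D3(BJ)/def2-SVP in the gas phase.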